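`C[C:1](=O)[OH:7].N[CH:4](O)O`

The forecaster pictured a single exchange, with four atoms held in one cyclic arrangement. C4 should attack the carbonyl carbon C1, H4 should migrate to O7, and C1-O7 should sever so that water departs.

Which molecule brings which atoms? In this step, partner A is `N[CH:4](O)O`, which bears C4 and H4, and partner B is `C[C:1](=O)[OH:7]`, which bears C1 and O7. Two bonds form, C4-C1 and H4-O7, and two break, C4-H4 and C1-O7.

What should such an exchange cost? The forecaster judged four-center hydrogen shifts to be intrinsically costly, and it reasoned that the hydrogen must pass between two heavy atoms held at a tight angle. The forecaster thought the amino group and the two hydroxyl groups on C4 would help somewhat. It argued, mistakenly, that these lone-pair donors would polarize C4-H4 and give C4 nucleophilic character; in fact such groups leave C4 electron-poor, and their lone pairs make H4 more hydride-like. The forecaster expected that help to stay partial because two strong bonds would break at once.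

What should the partial bonds look like at the saddle point? The forecaster expected C1-O7 to be stretched beyond a normal single bond and short of separation. It expected C4-C1 to sit at a matching partial length, so that making and breaking should be balanced. The forecaster concluded that with both partial bonds at intermediate lengths the transition state should lie central between reactant and product.

The next question is the height of the climb. Throughout, energies are given in electronic energy at ωB97M-V/def2-TZVP//B3LYP-D3(BJ)/def2-SVP in the gas phase, unless something else is named, and a barrier is counted from the separated molecules. The calculation gives a 78.2 kcal/mol barrier in electronic energy above the separated molecules at ωB97M-V/def2-TZVP//B3LYP-D3(BJ)/def2-SVP in the gas phase. The blind forecast of 55.0 kcal/mol for the barrier in electronic energy above the separated molecules at ωB97M-V/def2-TZVP//B3LYP-D3(BJ)/def2-SVP in the gas phase came out 23.2 kcal/mol too low. The step as a whole carries a reaction energy in electronic energy between the separate, relaxed molecules of the two sides at ωB97M-V/def2-TZVP//B3LYP-D3(BJ)/def2-SVP in the gas phase that comes to 9.7 kcal/mol.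

What do the distances look like? The new carbon-carbon link ends the path with C4-C1 measuring 1.56 Å at the product end of the path. The optimised saddle point has C4-C1 measuring 2.13 Å at the transition state. The forecast of 2.05 Å for C4-C1 came out 0.08 Å too short, which counts as a hit.

For the departing oxygen, the path offers C1-O7 measuring 1.34 Å at the reactant end of the path and then C1-O7 measuring 1.67 Å at the transition state. The forecast of 1.95 Å for C1-O7 came out 0.28 Å too long.

The migrating hydrogen H4 shows C4-H4 measuring 1.48 Å and H4-O7 measuring 1.22 Å.

Which way does charge travel between the partners? Here, charges are IAO charges and bond orders are Wiberg bond orders in the IAO basis, at B3LYP-D3(BJ)/def2-SVP. On the frontier orbitals, the gap from the HOMO of partner B to the LUMO of partner A at B3LYP-D3(BJ)/def2-SVP, 8.9 eV, is larger than the gap from the HOMO of partner A to the LUMO of partner B at B3LYP-D3(BJ)/def2-SVP, 7.0 eV. Partner A has given up 0.15 e of charge at the transition state, and partner B has taken up 0.15 e of charge at the transition state. Atom by atom, C1 carries 0.55 e on C1 at the reactant end of the path and then 0.43 e on C1 at the transition state. O7 carries -0.45 e on O7 at the reactant end of the path and then -0.55 e on O7 at the transition state.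

Where on the path does the saddle point stand? The two forming bonds show C4-C1 with a bond order of 0.32 and H4-O7 with a bond order of 0.39. The two breaking bonds show C4-H4 with a bond order of 0.28 and C1-O7 with a bond order of 0.56. C4-C1 has covered 37% of the way to its product bond order, and C4-H4 has covered 69% of the way to its product bond order. At the transition state, C1-O7 and H4-O7 are about equally far along. The four forming and breaking bonds have made 51% of their change in bond order on average at the transition state, with a synchronicity of 0.89 at the transition state. The blind forecast that the transition state would be central holds: the saddle point is central.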